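Bonds to make and break in `C[CH2:9][S:1][S@:3](c1cc(F)cc(F)c1)=[O:5]>>C[CH:9]=[S:1].Fc1cc(F)cc([S:3][OH:5])c1`: H9-O5 has to form, H9-C9 and S1-S3 have to break. The step drawn here, read from left to right, is a syn elimination of a thiosulfinate over five centres, giving a thiocarbonyl compound and a sulfenic acid. The reactant `C[CH2:9][S:1][S@@:3](=[O:5])c1cc(F)cc(F)c1` has two sulfurs joined to each other, and they are worth keeping apart in these notes. S1 is the divalent one: it carries the ethyl group through C9 and is bonded to S3. S3 is the stereocentre, bearing S1, doubly bonded O5 and a benzene ring with two fluorines, each meta to S3. C9 is the methylene carbon of the ethyl group: it holds S1, the methyl group, H9 and one further hydrogen. The five reacting atoms run as a chain, H9, C9, S1, S3, O5, and H9 has to pass from the carbon at one end to the oxygen at the other. Two molecules come out. In `C[CH:9]=[S:1]`, C9-S1 rises to a double bond, and C9 bears the methyl group and its remaining hydrogen. In `[OH:5][S:3]c1cc(F)cc(F)c1`, S3 bears the fluorinated ring and a single bond to O5, and O5 now carries the former H9 as a hydroxyl group. The geometries come from B3LYP-D3(BJ)/def2-SVP; the barriers, electronic energies in the gas phase, count from the reactant at its lowest located minimum. This step's barrier is 27.1 kcal/mol at M06-2X/def2-TZVP and 29.2 kcal/mol at ωB97M-V/def2-TZVP: it moves by +2.1 kcal/mol. Computed alike, 96 steps of its class show a median move of +2.1 kcal/mol; the middle eight tenths reach from +1.8 kcal/mol to +2.2 kcal/mol: this step lies inside that span. For a next step computed alike, put the ωB97M-V/def2-TZVP barrier at the M06-2X/def2-TZVP barrier plus the class's median, allowance 0.3 kcal/mol: it held in eight of ten or more of these steps. By themselves this step's two barriers differ by 2.1 kcal/mol; the median puts the sum at 29.2 kcal/mol, a distance of 0.0 kcal/mol: within the allowance. This step does not belong to the 96 steps counted.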